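How high is the barrier of this step, and how much does the number depend on the level of theory?

Let us begin with the drawing, because much can be read off it: `C[Se@:6](=[O:9])[C@:3](C)(Cc1cccnc1)[CH3:8]>>C[Se:6][OH:9].C[C:3](Cc1cccnc1)=[CH2:8]`. Look at the left side. Se6 carries a methyl group and O9, and it is bonded to C3. C3 carries a methyl group, a methylene group linked to the pyridine ring, and C8. C8 is a methyl carbon, and one of its hydrogens is H8. Trace the chain from O9 through Se6 and C3 to C8, and you arrive at H8.

Now compare the two sides. H8-O9 forms, H8-C8 breaks and C3-Se6 breaks, and C8-C3 rises to a double bond while Se6-O9 drops to a single bond. On the right, Se6 keeps its methyl group and O9 holds the former H8, while C3 keeps its methyl group and its methylene group.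

As drawn, from left to right, this step is a selenoxide syn elimination.

The saddle point and the minima on both sides were optimised at B3LYP-D3(BJ)/def2-SVP. Each other level is a single point on those geometries. That leaves some open questions. How high is the barrier at the geometry's own level? What do the other levels give for these structures? Does the reaction energy carry one sign at every level?

The level is B3LYP-D3(BJ)/def2-SVP in the gas phase, the energies are given in electronic energy and a barrier is counted from the reactant at its lowest located minimum, unless something else is named.

Start with the geometry's own level, where the calculation gives the step a 19.6 kcal/mol barrier above the reactant at its lowest located minimum, in electronic energy at B3LYP-D3(BJ)/def2-SVP in the gas phase. For the two sides of the reaction, this level gives a 4.8 kcal/mol reaction energy between the separate, relaxed molecules of the two sides, in electronic energy at B3LYP-D3(BJ)/def2-SVP in the gas phase.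

Next we keep the basis set and turn to B3LYP/def2-SVP. Here the step has an 18.7 kcal/mol barrier above the reactant at its lowest located minimum, in electronic energy at B3LYP/def2-SVP//B3LYP-D3(BJ)/def2-SVP in the gas phase. The two sides of the reaction come out with a -5.9 kcal/mol reaction energy between the separate, relaxed molecules of the two sides, in electronic energy at B3LYP/def2-SVP//B3LYP-D3(BJ)/def2-SVP in the gas phase. At B3LYP-D3(BJ)/def2-SVP, in electronic energy, the D3(BJ) dispersion term moves the barrier, counted from the reactant at its lowest located minimum, by 0.9 kcal/mol: the two values count as about the same.

Then we turn to another basis set, with B3LYP/6-31G(d) on the structures from before. The step now has a 21.3 kcal/mol barrier above the reactant at its lowest located minimum, in electronic energy at B3LYP/6-31G(d)//B3LYP-D3(BJ)/def2-SVP in the gas phase. Its two sides come out with a -3.2 kcal/mol reaction energy between the separate, relaxed molecules of the two sides, in electronic energy at B3LYP/6-31G(d)//B3LYP-D3(BJ)/def2-SVP in the gas phase. From B3LYP-D3(BJ)/def2-SVP to B3LYP/6-31G(d)//B3LYP-D3(BJ)/def2-SVP the barrier, counted from the reactant at its lowest located minimum, rises by 1.7 kcal/mol; both barriers are in electronic energy in the gas phase.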